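The reactant end of the path holds two neutral molecules, and the reaction as drawn is `O=[S:1](C(F)F)C(F)F.O=[N+]([O-])c1cccc([C:5](=[O:9])[O:6][OH:7])c1>>O=[S:1](C(F)F)(C(F)F)=[O:7].O=[N+]([O-])c1cccc([C:5]([OH:9])=[O:6])c1`. The step drawn here, read from left to right, is an oxidation of a sulfoxide to a sulfone by a peracid. The barrier is computed for the neutral sulfoxide and the neutral peracid in the gas phase, so it gives no rate, and this step alone does not show how a sulfoxide compares with its sulfide.

The sulfoxide `O=[S:1](C(F)F)C(F)F` has S1 bonded to one oxygen and to two difluoromethyl groups. The peracid `O=[N+]([O-])c1cccc([C:5](=[O:9])[O:6][OH:7])c1` has a benzene ring that carries a nitro group and, meta to it, C5. C5 bears the doubly bonded O9 and the singly bonded O6; O6 is joined to O7, and O7 carries H7. The right-hand side of the drawing shows where these atoms go. In `O=[S:1](=[O:7])(C(F)F)C(F)F`, O7 stands on S1 as a second oxygen. In `O=[N+]([O-])c1cccc([C:5]([OH:9])=[O:6])c1`, the former H7 stands on O9, and O6 is the doubly bonded oxygen of the acid group. Thus S1-O7 forms and O7-O6 breaks, while H7-O9 forms and O7-H7 breaks. H7 stays within the atoms of the peracid: it goes from O7 to O9. O6-C5 rises to a double bond and C5-O9 drops to a single bond. The ring, its nitro group and the two difluoromethyl groups stay as drawn.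

What follows is electronic energy at B3LYP-D3(BJ)/def2-SVP in the gas phase, with each barrier counted from the complex of the two partners, wherever nothing else is named. The bond orders are of Wiberg's kind, in the IAO basis and the charges are IAO charges.

On the climb, S1-O7 and O7-O6 are the bonds to look at. Once 50% of the stretch of the path in which the bonds change lies behind, the electronic energy at B3LYP-D3(BJ)/def2-SVP in the gas phase has come to 19.9 kcal/mol above the complex of the two partners; S1-O7 measures 2.02 Å (bond order 0.39), H7-O9 measures 1.58 Å (0.17), O7-H7 measures 1.02 Å (0.68), O7-O6 measures 1.81 Å (0.50). Where on the stretch does the transition state lie? 52% of the stretch of the path in which the bonds change lies before the transition state. How high does the climb reach? The calculation gives a barrier that comes to 19.8 kcal/mol above the complex of the two partners, in electronic energy at B3LYP-D3(BJ)/def2-SVP in the gas phase. Beside it stands a barrier that comes to 28.9 kcal/mol above the complex of the two partners, in electronic energy at ωB97M-V/def2-TZVP//B3LYP-D3(BJ)/def2-SVP in the gas phase.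

How far have the forming and breaking bonds come at this saddle point? Early or late is judged here by the bond orders: on average the four forming and breaking bonds have come 29% of their way at the transition state (early under 40%, late over 60%), which makes it early; the place on the way, in per cent of the stretch, is a second measure. Which has come further there, O7-O6 or H7-O9? At the transition state, O7-O6 is further along than H7-O9. And how do the two bonds at H7 compare there? H7-O9 and O7-H7 are about equally far along at the transition state.

Do the bonds change together or one after the other? Along the path H7-O9 lags behind O7-O6, and along the path H7-O9 and O7-H7 change together. In terms of place on the stretch, O7-O6 reaches half of its change at 51% of the stretch of the path in which the bonds change, and O7-H7 reaches half of its change at 81% of that stretch. The path has a single stage.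

Then H7 is the atom to look at, with O7-H7 and H7-O9. Once 97% of the stretch of the path in which the bonds change lies behind, the electronic energy at B3LYP-D3(BJ)/def2-SVP in the gas phase has come to 17.1 kcal/mol below the complex of the two partners; S1-O7 measures 1.63 Å (bond order 1.01), H7-O9 measures 1.00 Å (0.70), O7-H7 measures 1.60 Å (0.15), O7-O6 measures 2.22 Å (0.04).

From the point at 97% of that stretch the energy has 39.2 kcal/mol yet to fall to the minimum at the product end of the path. The calculation ends on a reaction energy that comes to -56.3 kcal/mol between the minima at the two ends of the path, in electronic energy at B3LYP-D3(BJ)/def2-SVP in the gas phase. The def2-SVP basis is too small for the bonds of oxidised sulfur. B3LYP-D3(BJ)/def2-SVP puts this step's reaction energy too high: on the same geometries ωB97M-V/def2-TZVP gives -70.7 kcal/mol.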